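Bonds to track, in `COC(=O)c1ccc([C@@:5]2(C)[CH2:7][C:3](=O)[O:2]2)cc1>>COC(=O)c1ccc([C:5](C)=[O:2])cc1.O=[C:3]=[CH2:7]`: C7-C5 and O2-C3, both of which break.

The step drawn here, read from left to right, is a [2+2] cycloreversion of a beta-lactone to a ketene and a carbonyl compound.

The left side is one molecule, `COC(=O)c1ccc([C@@:5]2(C)[CH2:7][C:3](=O)[O:2]2)cc1`, with a four-membered ring of one oxygen and three carbons. Round that ring, O2 is bonded to C3 and C5, and C7 links C3 to C5. C3 is the carbonyl carbon of the lactone, with its doubly bonded oxygen outside the ring. C7 is a methylene with two hydrogens. C5 bears a methyl group and a benzene ring, and it is the one stereocentre of the molecule, drawn with a defined configuration. The benzene ring carries a methyl ester group para to C5.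

The right side is two molecules. One is `COC(=O)c1ccc([C:5](C)=[O:2])cc1`, a ketone with C5 as its carbonyl carbon and O2 as its carbonyl oxygen, the methyl group and the benzene ring on either side of C5. In this ketone C5 is no longer a stereocentre. The other is the ketene `O=[C:3]=[CH2:7]`, in which C3 stands between C7 and the oxygen that it carried in the ring, doubly bonded to each, and C7 is a methylene end. The ring atoms part into two pairs: C5 with O2, and C7 with C3. No pair of atoms that was apart in the reactant is joined on the product side. On that side C5-O2 rises to a double bond, and C7-C3 rises to a double bond.

Both levels are run on one set of geometries, from B3LYP-D3(BJ)/def2-SVP; electronic energies in the gas phase are used throughout; each reaction energy is taken between the separate, relaxed molecules of the two sides. From B3LYP-D3(BJ)/def2-SVP to B3LYP-D3(BJ)/def2-TZVP this step's reaction energy goes from 25.9 kcal/mol to 20.3 kcal/mol: the reaction energy shifts by -5.6 kcal/mol. In this class, with 167 steps counted, the median shift is -5.9 kcal/mol, with eight of ten between -7.3 kcal/mol and -5.4 kcal/mol; this step is among those counted and lies inside that span. As to a further step of the class, the estimate of the reaction energy at B3LYP-D3(BJ)/def2-TZVP is the value at B3LYP-D3(BJ)/def2-SVP less 5.9 kcal/mol, allowing 1.4 kcal/mol, as far as that span reaches from the median; the margin is on the shift between the two levels alone, not on how accurate either level is. On this step: 25.9 kcal/mol less 5.9 kcal/mol gives 20.0 kcal/mol, against 20.3 kcal/mol at B3LYP-D3(BJ)/def2-TZVP; the two values lie 0.3 kcal/mol apart, inside the margin.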